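`O=C(C(F)(F)F)[C@:2]1(C(F)(F)F)[CH2:7][C:3](=O)[O:5]1`

A trifluoromethyl group and a trifluoroacetyl group sit on C2, which is also bonded to O5 and to the methylene carbon C7. C3 is the carbonyl carbon of the lactone, joined to both C7 and O5. The ring of the reactant has four members. The reaction as drawn is `O=C(C(F)(F)F)[C@:2]1(C(F)(F)F)[CH2:7][C:3](=O)[O:5]1>>O=[C:3]=[CH2:7].O=C(C(F)(F)F)[C:2](C(F)(F)F)=[O:5]`. The step drawn here, read from left to right, is a [2+2] cycloreversion of a beta-lactone to a ketene and a carbonyl compound. C7-C2 and O5-C3 break, while C2-O5 rises to a double bond and C7-C3 rises to a double bond.

From the structures one would expect the opening of the four-membered ring to release energy. The forecaster reasoned that trading two single bonds for two pi bonds would cost energy. Ketene was expected to be a reactive, high-energy product. The forecaster thought that freeing the carbonyl at C2 would cost further energy, since its neighbouring groups should make it unusually electron-poor. On balance the step should be uphill. The forecaster reasoned that the barrier would have to lie above the products. The forecaster argued that C7-C2 would have to break almost completely before the carbon-oxygen bond had loosened much. The forecaster expected only partial charge stabilisation along the way.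

How high is the climb? Unless something else is named, an energy here is an electronic energy at ωB97M-V/def2-TZVP on geometries from B3LYP-D3(BJ)/def2-SVP in the gas phase, and a barrier is counted from the reactant at its lowest located minimum. The calculation finds a barrier of 53.2 kcal/mol in electronic energy above the reactant at its lowest located minimum at ωB97M-V/def2-TZVP//B3LYP-D3(BJ)/def2-SVP in the gas phase. The blind forecast of 41.0 kcal/mol for the barrier in electronic energy above the reactant at its lowest located minimum at ωB97M-V/def2-TZVP//B3LYP-D3(BJ)/def2-SVP in the gas phase came out 12.2 kcal/mol too low.

Zero-point energy is the first term to enter, and the step then has a barrier of 49.9 kcal/mol in electronic energy with zero-point energy above the reactant at its lowest located minimum at ωB97M-V/def2-TZVP//B3LYP-D3(BJ)/def2-SVP in the gas phase. The enthalpy of activation is the enthalpy of the saddle point minus that of the reactant, each being the electronic energy plus its zero-point and thermal terms. For this step the computed value is a barrier of 50.5 kcal/mol in enthalpy above the reactant at its lowest located minimum at ωB97M-V/def2-TZVP//B3LYP-D3(BJ)/def2-SVP in the gas phase. Free energy is the next kind, with a barrier of 49.4 kcal/mol in free energy (harmonic, 1 atm) above the reactant at its lowest located minimum at ωB97M-V/def2-TZVP//B3LYP-D3(BJ)/def2-SVP in the gas phase. A different treatment of the vibrations gives a barrier of 49.3 kcal/mol in free energy (low modes after Grimme, 1 atm) above the reactant at its lowest located minimum at ωB97M-V/def2-TZVP//B3LYP-D3(BJ)/def2-SVP in the gas phase. The standard state comes last, with a barrier of 49.4 kcal/mol in free energy (harmonic, 1 M) above the reactant at its lowest located minimum at ωB97M-V/def2-TZVP//B3LYP-D3(BJ)/def2-SVP in the gas phase and a barrier of 49.3 kcal/mol in free energy (low modes after Grimme, 1 M) above the reactant at its lowest located minimum at ωB97M-V/def2-TZVP//B3LYP-D3(BJ)/def2-SVP in the gas phase.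

There remains the question of where the step leads. The path has a reaction energy of 32.7 kcal/mol in electronic energy between the minima at the two ends of the path at ωB97M-V/def2-TZVP//B3LYP-D3(BJ)/def2-SVP in the gas phase. The geometry method alone gives a reaction energy of 29.7 kcal/mol in electronic energy between the minima at the two ends of the path at B3LYP-D3(BJ)/def2-SVP in the gas phase. The products have a reaction energy of 37.3 kcal/mol in electronic energy between the separate, relaxed molecules of the two sides at ωB97M-V/def2-TZVP//B3LYP-D3(BJ)/def2-SVP in the gas phase. The blind forecast of 22.0 kcal/mol for the reaction energy in electronic energy between the separate, relaxed molecules of the two sides at ωB97M-V/def2-TZVP//B3LYP-D3(BJ)/def2-SVP in the gas phase came out 15.3 kcal/mol too low.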